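I start with the ring, `C[Si](C)(C)[C@H:1]1[C:5](=O)[CH:2]=[C:9]1c1ccco1`. It has four atoms: C1, C5, C2 and C9. C1 carries the trimethylsilyl group and one hydrogen. C5 is the carbonyl carbon, and it is bonded to C1. C2 carries one hydrogen and is double-bonded to C9. C9 carries the furan ring and closes back to C1. So the silyl group sits directly on one end of the C5-C1 bond. The furan ring sits on the neighbouring ring atom. I note that and move to the bonds.

C5-C1 breaks, and the ring opens. That is the one bond to break. C9-C1 rises to a double bond. C5-C2 rises to a double bond, and C5 keeps its oxygen, giving a ketene end. C2-C9 drops to a single bond. The furan ring takes no part: none of its bonds stands among the changes. I am sure of this list.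

Now the fork. The four changes are the same on both routes. In both products C9 carries the furan ring and C2, and C1 carries the silyl group and its hydrogen. The routes differ in the geometry of the new double bond. One ends at the Z-alkene, `C[Si](C)(C)/C=C(/C=C=O)c1ccco1`. The other ends at the E-alkene, `C[Si](C)(C)/C=C(\C=C=O)c1ccco1`. I name them the Z-alkene path and the E-alkene path.

What should separate them? From the structures alone, one would expect C1 to turn as the ring opens. The forecaster pictured the silyl group swinging outward on the Z-alkene path. It pictured that group swinging inward on the E-alkene path. The forecaster reasoned that the carbon-silicon bond would act as a strong donor, which is probably mistaken, since in such ring openings a silyl group usually acts as a σ* acceptor. On the forecaster's premise, that bond should sit best in the outward position. On the same premise, inward rotation would push it into the filled orbitals of the forming ketene end. The furyl group on C9 should stay fixed and could not reverse this preference. The forecaster expected that the Z-alkene path would have the lower barrier. It guessed a size for the gap as well.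

Now the barriers. Barriers are counted from the reactant at its lowest located minimum; unless something else is named they are given in electronic energy, in the gas phase, at ωB97M-V/def2-TZVP//B3LYP-D3(BJ)/def2-SVP. The blind forecast that the Z-alkene path would have the lower barrier does not hold: the barrier in electronic energy above the reactant at its lowest located minimum at ωB97M-V/def2-TZVP//B3LYP-D3(BJ)/def2-SVP in the gas phase on the Z-alkene path, 26.9 kcal/mol, is higher than that on the E-alkene path, 23.9 kcal/mol. The size of the gap comes next. The blind forecast of 3.5 kcal/mol for the gap by which the Z-alkene path would lie below the other, both barriers taken in electronic energy above the reactant at its lowest located minimum at ωB97M-V/def2-TZVP//B3LYP-D3(BJ)/def2-SVP in the gas phase, came out 6.5 kcal/mol too large.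

Side by side, the barrier in electronic energy above the reactant at its lowest located minimum at ωB97M-V/def2-TZVP//B3LYP-D3(BJ)/def2-SVP in the gas phase of the Z-alkene path lies 3.0 kcal/mol above that of the E-alkene path. I commit to this and move on: the E-alkene path is favoured over the Z-alkene path, of the paths computed.

Next I go to the saddle points. I want to know how far the ring has opened there. Bond orders are Wiberg bond orders in the IAO basis, at B3LYP-D3(BJ)/def2-SVP. The transition state is central in both paths. Now C5-C1 on each path, the bond that breaks. The share of its change in bond order that C5-C1 has made at the E-alkene transition state, 60%, and that at the Z-alkene transition state, 57%, are about the same.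

I turn from the saddle points to the ring-opened products. The reaction energy in electronic energy between the separate, relaxed molecules of the two sides at ωB97M-V/def2-TZVP//B3LYP-D3(BJ)/def2-SVP in the gas phase on the E-alkene path, 2.4 kcal/mol, and that on the Z-alkene path, 2.2 kcal/mol, are about the same.

One last pair of barriers remains. The barrier in electronic energy above the reactant at its lowest located minimum at B3LYP-D3(BJ)/def2-SVP in the gas phase on the E-alkene path, 22.2 kcal/mol, is lower than that on the Z-alkene path, 24.2 kcal/mol.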